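`CC(C)Oc1ccc(-[c:6]2[n:2][n:3][n:7](C)[n:8]2)o1`

Notes on this step, starting from the drawing. The ring is a tetrazole with five atoms: C6, N2, N3, N7 and N8. C6 carries a furan ring, joined at a carbon next to the furan oxygen; the other carbon next to that oxygen bears an isopropoxy group. N7 carries a methyl group. N2 and N3 sit between C6 and N7 on one side of the ring, and N8 sits between them on the other.

The step as drawn: `CC(C)Oc1ccc(-[c:6]2[n:2][n:3][n:7](C)[n:8]2)o1>>CC(C)Oc1ccc([C:6]#[N+:8][N-:7]C)o1.[N:2]#[N:3]`

The step drawn here, read from left to right, is a loss of dinitrogen from a 2,5-disubstituted tetrazole to a nitrile imine.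

C6-N2 and N7-N3 break, and the pair N2 and N3 leaves as dinitrogen. What remains is a chain of C6, N8 and N7, drawn with a positive charge on N8 and a negative charge on N7.

How high should this go, from the structures alone? The forecaster reasoned that the cost lies in opening the ring and making the nitrile imine, and that the payback comes from the triple bond of dinitrogen. It reasoned that this triple bond forms only late, with the saddle point looking like a stretched ring. The furan with its isopropoxy group was expected to ease the barrier somewhat and to steady the product. The forecaster expected an uphill reaction in electronic energy, since the ring should be worth more than the nitrile imine plus dinitrogen.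

Now the energies. What follows is electronic energy at ωB97M-V/def2-TZVP on geometries from B3LYP-D3(BJ)/def2-SVP in the gas phase wherever nothing else is named, with each barrier counted from the reactant at its lowest located minimum. The saddle point costs a 49.8 kcal/mol barrier in electronic energy above the reactant at its lowest located minimum at ωB97M-V/def2-TZVP//B3LYP-D3(BJ)/def2-SVP in the gas phase. The blind forecast of 41.0 kcal/mol for the barrier in electronic energy above the reactant at its lowest located minimum at ωB97M-V/def2-TZVP//B3LYP-D3(BJ)/def2-SVP in the gas phase came out 8.8 kcal/mol too low.

The ladder of kinds starts with a 46.2 kcal/mol barrier in electronic energy with zero-point energy above the reactant at its lowest located minimum at ωB97M-V/def2-TZVP//B3LYP-D3(BJ)/def2-SVP in the gas phase. Next on it comes a 46.7 kcal/mol barrier in enthalpy above the reactant at its lowest located minimum at ωB97M-V/def2-TZVP//B3LYP-D3(BJ)/def2-SVP in the gas phase. Then comes a 45.6 kcal/mol barrier in free energy (harmonic, 1 atm) above the reactant at its lowest located minimum at ωB97M-V/def2-TZVP//B3LYP-D3(BJ)/def2-SVP in the gas phase. Its low-mode variant is a 45.7 kcal/mol barrier in free energy (low modes after Grimme, 1 atm) above the reactant at its lowest located minimum at ωB97M-V/def2-TZVP//B3LYP-D3(BJ)/def2-SVP in the gas phase. The standard state says at which concentration a free energy is counted: for a dissolved species that is the unit molar concentration, where a gas is counted at its standard pressure. That state brings a 45.6 kcal/mol barrier in free energy (harmonic, 1 M) above the reactant at its lowest located minimum at ωB97M-V/def2-TZVP//B3LYP-D3(BJ)/def2-SVP in the gas phase. The last rung is a 45.7 kcal/mol barrier in free energy (low modes after Grimme, 1 M) above the reactant at its lowest located minimum at ωB97M-V/def2-TZVP//B3LYP-D3(BJ)/def2-SVP in the gas phase. The ladder can also be read at the geometry's own level, where going from electronic energy to electronic energy with zero-point energy at B3LYP-D3(BJ)/def2-SVP in the gas phase lowers the barrier, counted from the reactant at its lowest located minimum, by 3.6 kcal/mol. There too, going from electronic energy to free energy (low modes after Grimme, 1 M) at B3LYP-D3(BJ)/def2-SVP in the gas phase lowers the barrier, counted from the reactant at its lowest located minimum, by 4.1 kcal/mol.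

Now the same geometries under other levels. With the saddle point and the minima on both sides kept as optimised at B3LYP-D3(BJ)/def2-SVP, the barrier in electronic energy above the reactant at its lowest located minimum in the gas phase comes to 42.5 kcal/mol at B3LYP-D3(BJ)/def2-SVP, 48.6 kcal/mol at M06-2X/6-311+G(d,p), 49.5 kcal/mol at ωB97X-D/6-311+G(d,p), 53.6 kcal/mol at ωB97X-D/def2-SVP and 49.8 kcal/mol at ωB97M-V/def2-TZVP. Each level's shift can be read on its own. Set against B3LYP-D3(BJ)/def2-SVP, M06-2X/6-311+G(d,p)//B3LYP-D3(BJ)/def2-SVP raises the barrier, counted from the reactant at its lowest located minimum, by 6.1 kcal/mol, both in electronic energy in the gas phase. Next, set against B3LYP-D3(BJ)/def2-SVP, ωB97X-D/6-311+G(d,p)//B3LYP-D3(BJ)/def2-SVP raises the barrier, counted from the reactant at its lowest located minimum, by 7.0 kcal/mol, both in electronic energy in the gas phase. And set against B3LYP-D3(BJ)/def2-SVP, ωB97X-D/def2-SVP//B3LYP-D3(BJ)/def2-SVP raises the barrier, counted from the reactant at its lowest located minimum, by 11.1 kcal/mol, both in electronic energy in the gas phase.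

Last, where the step leads. The path closes with a 20.2 kcal/mol reaction energy in electronic energy between the minima at the two ends of the path at B3LYP-D3(BJ)/def2-SVP in the gas phase. The same path shows a 22.3 kcal/mol reaction energy in electronic energy between the minima at the two ends of the path at ωB97M-V/def2-TZVP//B3LYP-D3(BJ)/def2-SVP in the gas phase. The calculation arrives at a 23.7 kcal/mol reaction energy in electronic energy between the separate, relaxed molecules of the two sides at ωB97M-V/def2-TZVP//B3LYP-D3(BJ)/def2-SVP in the gas phase. The blind forecast of 19.0 kcal/mol for the reaction energy in electronic energy between the separate, relaxed molecules of the two sides at ωB97M-V/def2-TZVP//B3LYP-D3(BJ)/def2-SVP in the gas phase came out 4.7 kcal/mol too low.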